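`FC(F)(F)[C@@H:4]1[CH:6]=[CH:3][CH:1]=[CH:9]1`

Both molecules are five-membered carbon rings with two double bonds and one saturated ring carbon. That saturated carbon is C4, and it carries H4 and the group that varies: a trifluoromethyl group in `FC(F)(F)[CH:4]1[CH:6]=[CH:3][CH:1]=[CH:9]1` and a methoxycarbonyl group in `COC(=O)[CH:4]1[CH:6]=[CH:3][CH:1]=[CH:9]1`. H4 moves from C4 to its ring neighbour C9. H4-C4 breaks and H4-C9 forms. C4-C6 and C3-C1 rise to double bonds, while C6-C3 and C1-C9 drop to single bonds. The changed group sits directly on a reacting atom, and it stays on C4 in the products `FC(F)(F)C1=CC=CC1` and `COC(=O)C1=CC=CC1`.

From the structures one would expect H4 to bridge C4 and C9 at the transition state, with some positive character on it and anion-like character spread around the ring. The forecaster reasoned that a group on C4 should lower the barrier if it can accept electron density and welcomes the flattening of C4. The ester group was thought to do both. Its carbonyl should overlap with the orbital developing on C4, and the product should gain a conjugated diene carrying the ester. The forecaster judged the trifluoromethyl group a strong inductive acceptor with nothing to conjugate with C4. Its help to the ring should be weaker, and it should bring no conjugative gain in the product. The forecaster concluded that the methoxycarbonyl member would have the lower barrier. It guessed the size of that gap as well.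

The level is ωB97M-V/def2-TZVP//B3LYP-D3(BJ)/def2-SVP in the gas phase and the energies are given in electronic energy, unless something else is named; a barrier is counted from the reactant at its lowest located minimum. As to the ordering of the two members, the blind forecast that the methoxycarbonyl member would have the lower barrier holds: the barrier in electronic energy above the reactant at its lowest located minimum at ωB97M-V/def2-TZVP//B3LYP-D3(BJ)/def2-SVP in the gas phase for the trifluoromethyl member, 28.0 kcal/mol, is higher than that for the methoxycarbonyl member, 22.5 kcal/mol. The blind forecast of 2.5 kcal/mol for the gap by which the methoxycarbonyl member would lie below the other, both barriers taken in electronic energy above the reactant at its lowest located minimum at ωB97M-V/def2-TZVP//B3LYP-D3(BJ)/def2-SVP in the gas phase, came out 3.0 kcal/mol too small. Between the two members, the barrier in electronic energy above the reactant at its lowest located minimum at ωB97M-V/def2-TZVP//B3LYP-D3(BJ)/def2-SVP in the gas phase of the trifluoromethyl member lies 5.5 kcal/mol above that of the methoxycarbonyl member.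

A word on the numbers at the transition states: charges are IAO charges and bond orders are Wiberg bond orders in the IAO basis, at B3LYP-D3(BJ)/def2-SVP. The group sits on C4. The bonds to ask about are H4-C4 and then H4-C9, with the charges on H4, C4 and C9 beside them. The two members are about the same in the share of its change in bond order that H4-C9 has made, the share of its change in bond order that H4-C4 has made, the charge on H4, the charge on C4 and the charge on C9, all at the transition state. Within the ring of the first member, H4-C4 and H4-C9 are about equally far along at the transition state of the trifluoromethyl member. On the position along the path, the transition state is central in both members.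

At the end of the step, with the former H4 on C9, the reaction energy in electronic energy between the separate, relaxed molecules of the two sides at ωB97M-V/def2-TZVP//B3LYP-D3(BJ)/def2-SVP in the gas phase for the trifluoromethyl member, -1.4 kcal/mol, is higher than that for the methoxycarbonyl member, -6.4 kcal/mol. A second pair of barriers closes the comparison: the barrier in electronic energy above the reactant at its lowest located minimum at B3LYP-D3(BJ)/def2-SVP in the gas phase for the methoxycarbonyl member, 21.2 kcal/mol, is lower than that for the trifluoromethyl member, 27.1 kcal/mol.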